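`C[C:2]1(C)[CH:5]=[CH:6][C:4](C2OCCO2)=[CH:9][S:8]1`

The ring as drawn has six members: S8, C2, C5, C6, C4 and C9. C2 is its saturated carbon; it carries two methyl groups and is bonded to S8 and C5. C4 carries a dioxolane ring, attached through the carbon between that ring's two oxygens. C9 carries one hydrogen and is bonded to both C4 and S8. The ring holds two double bonds, C5-C6 and C4-C9.

The reaction discussed here is `C[C:2]1(C)[CH:5]=[CH:6][C:4](C2OCCO2)=[CH:9][S:8]1>>C[C:2](C)=[CH:5]/[CH:6]=[C:4](/C1OCCO1)[CH:9]=[S:8]`. As drawn, from left to right, this step is a six-electron ring opening of a 2H-thiopyran, in which the bond from sulfur to the saturated ring carbon breaks, to an open-chain thiocarbonyl compound with a cis middle double bond.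

The two drawings fix the bookkeeping. S8-C2 breaks. S8-C9 rises to a double bond. C2-C5 rises to a double bond, which leaves the two methyl groups on a double-bonded carbon. C6-C4 rises to a double bond. C5-C6 drops to a single bond, and C4-C9 drops to a single bond. How high is the saddle point between these two structures, and how far does its height depend on the level of theory? Where does the open-chain product lie relative to the ring?

The saddle point and the minima on both sides were optimised at B3LYP-D3(BJ)/def2-SVP in the gas phase; every other level in this discussion is a single point on those geometries. What follows is electronic energy at B3LYP-D3(BJ)/def2-SVP in the gas phase wherever nothing else is named, with each barrier counted from the reactant at its lowest located minimum. The step has a 24.0 kcal/mol barrier in electronic energy above the reactant at its lowest located minimum at B3LYP-D3(BJ)/def2-SVP in the gas phase. The first of the single points gives a 30.6 kcal/mol barrier in electronic energy above the reactant at its lowest located minimum at M06-2X/6-31G(d)//B3LYP-D3(BJ)/def2-SVP in the gas phase. Next in the series comes a 30.7 kcal/mol barrier in electronic energy above the reactant at its lowest located minimum at M06-2X/def2-TZVP//B3LYP-D3(BJ)/def2-SVP in the gas phase. The last single point gives a 30.1 kcal/mol barrier in electronic energy above the reactant at its lowest located minimum at ωB97X-D/def2-TZVP//B3LYP-D3(BJ)/def2-SVP in the gas phase.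

Now the product end of the path. At the level of the geometries, the calculation arrives at a reaction energy of 12.7 kcal/mol in electronic energy between the reactant and the product, each at its lowest located minimum at B3LYP-D3(BJ)/def2-SVP in the gas phase. The first single point gives a reaction energy of 17.4 kcal/mol in electronic energy between the reactant and the product, each at its lowest located minimum at M06-2X/6-31G(d)//B3LYP-D3(BJ)/def2-SVP in the gas phase. The second gives a reaction energy of 17.3 kcal/mol in electronic energy between the reactant and the product, each at its lowest located minimum at M06-2X/def2-TZVP//B3LYP-D3(BJ)/def2-SVP in the gas phase. The third gives a reaction energy of 16.4 kcal/mol in electronic energy between the reactant and the product, each at its lowest located minimum at ωB97X-D/def2-TZVP//B3LYP-D3(BJ)/def2-SVP in the gas phase.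

How far does each single-point barrier stand from the barrier at the level of the geometries? Taking the levels in the same order, with B3LYP-D3(BJ)/def2-SVP as the reference, M06-2X/6-31G(d)//B3LYP-D3(BJ)/def2-SVP gives a barrier, counted from the reactant at its lowest located minimum, that is 6.6 kcal/mol higher, in electronic energy in the gas phase. Next, with B3LYP-D3(BJ)/def2-SVP as the reference, M06-2X/def2-TZVP//B3LYP-D3(BJ)/def2-SVP gives a barrier, counted from the reactant at its lowest located minimum, that is 6.7 kcal/mol higher, in electronic energy in the gas phase. Finally, with B3LYP-D3(BJ)/def2-SVP as the reference, ωB97X-D/def2-TZVP//B3LYP-D3(BJ)/def2-SVP gives a barrier, counted from the reactant at its lowest located minimum, that is 6.1 kcal/mol higher, in electronic energy in the gas phase.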